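Two molecules and one arrow, so I write the step down: `Clc1ccc([N:9]=[N+:4]=[N-:8])cc1.C[C:1]#[C:2]C(F)F>>C[c:1]1[n:9](-c2ccc(Cl)cc2)[n:4][n:8][c:2]1C(F)F`. The forecaster thought of two closed-shell molecules forced together with their pi systems bent out of line. As drawn, from left to right, this step is a 1,3-dipolar cycloaddition of an azide to an alkyne. Partner A is `[N-:8]=[N+:4]=[N:9]c1ccc(Cl)cc1`, which bears N4, N8 and N9, and partner B is `C[C:1]#[C:2]C(F)F`, which bears C1 and C2.

I read the drawing before anything else. The azide is a chain of three nitrogens. N9 carries the chloroaryl ring, N4 sits in the middle and N8 is the terminal atom. The alkyne has C1 and C2. C1 bears the methyl group and C2 bears the difluoromethyl group. Two bonds form, N9-C1 and N8-C2. The product carries a five-membered ring of C1, C2, N8, N4 and N9. That much I can commit to from the structures alone.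

Now the forecaster's line. The forecaster reasoned that the difluoromethyl group would pull electron density away and make C2 the more electrophilic carbon, a ranking that is probably mistaken, as such a group usually makes the far carbon, here C1, the more electrophilic one. It reasoned that N8 should then engage C2 more tightly. The forecaster expected N8-C2 to be the shorter forming bond. On the same premise, the forecaster judged the N9-C1 contact less electronically driven and expected it to stay longer. It reasoned that the chlorine on the ring should mildly counter the activation. The forecaster expected a barrier typical of an internal, moderately activated alkyne meeting an aryl azide. Both new bonds should remain long at the top, and the bending of the alkyne should be only partly developed. The forecaster concluded that the transition state would sit roughly midway along the coordinate.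

I turn to the calculation and fix my terms. Here the level is ωB97M-V/def2-TZVP//B3LYP-D3(BJ)/def2-SVP in the gas phase, energies are told in free energy (harmonic, 1 atm) and a barrier is measured from the complex of the two partners, save where something else is named.

How high is the climb? Level after level on the same structures (the saddle point and the minima on both sides, from B3LYP-D3(BJ)/def2-SVP), the barrier in free energy (harmonic, 1 atm) above the complex of the two partners in the gas phase reads 24.0 kcal/mol at B3LYP-D3(BJ)/def2-SVP, 27.4 kcal/mol at M06-2X/6-31G(d), 29.5 kcal/mol at M06-2X/def2-TZVP, 27.4 kcal/mol at ωB97X-D/def2-SVP and 26.9 kcal/mol at ωB97M-V/def2-TZVP. The blind forecast of 29.0 kcal/mol for the barrier in free energy (harmonic, 1 atm) above the complex of the two partners at ωB97M-V/def2-TZVP//B3LYP-D3(BJ)/def2-SVP in the gas phase came out 2.1 kcal/mol too high. Across the whole step I get a reaction energy of -60.9 kcal/mol at ωB97M-V/def2-TZVP//B3LYP-D3(BJ)/def2-SVP in the gas phase, in free energy (harmonic, 1 atm), between the minima at the two ends of the path.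

Next, the top of the climb itself. The saddle point has a single imaginary frequency of 367i cm-1. N9-C1 makes up 33% of the stretching of the two forming bonds in the imaginary mode, and N8-C2 makes up 67% of the stretching of the two forming bonds in the imaginary mode.

I take the two contacts one at a time. The optimised structure has N9-C1 measuring 2.28 Å at the transition state. The forecast of 2.27 Å for N9-C1 came out 0.01 Å too short, which counts as a hit. The other side shows N8-C2 measuring 2.10 Å. The forecast of 2.18 Å for N8-C2 came out 0.08 Å too long, which counts as a hit. For scale I go to the product, with N9-C1 measuring 1.37 Å at the product end of the path and N8-C2 measuring 1.36 Å.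

Lengths are one ruler, and I want a second. The bond orders are of Wiberg's kind, in the IAO basis and the charges are IAO charges, at B3LYP-D3(BJ)/def2-SVP. I read off N9-C1 with a bond order of 0.24 at the transition state and N8-C2 with a bond order of 0.31. Inside the azide and the alkyne I find N9-N4 with a bond order of 1.42, N4-N8 with a bond order of 2.12 and C1-C2 with a bond order of 2.46.

How far has the step come at the top? N9-C1 stands at 19% of its change in bond order, and N8-C2 stands at 24% of its change in bond order. The two forming bonds have made 21% of their change in bond order on average. I also note a synchronicity of 0.88 at the transition state. The path has a single stage. The blind forecast that the transition state would be central does not hold: the saddle point is early.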